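The forecaster thought at once of a hydrogen shift between two directly bonded ring atoms. In the drawn structures, the reactant `C[C@@H]1[N:9](C)[CH2:6]1` is a three-membered ring of one nitrogen and two carbons, with a methyl group on the nitrogen and another on the carbon that takes no part. The product `C[C@@H]1[NH+:9](C)[CH-:6]1` keeps that ring. C6-H6 breaks and N9-H6 forms, so N9 bears a formal positive charge in the product and C6 a formal negative one. The whole change reads `C[C@@H]1[N:9](C)[CH2:6]1>>C[C@@H]1[NH+:9](C)[CH-:6]1`.

The forecaster reasoned that a hydrogen bridging two neighbouring atoms would sit in a tight three-centre arrangement at a sharply bent angle. Bonding to both partners should then be poor at the same moment. It reasoned further that the product would be intrinsically unstable, since charge separated without a surrounding medium should cost a great deal. The negative carbon was thought to have no group that would stabilise it, and the adjacent positive nitrogen was expected to help only through electrostatics. The two methyl groups were expected to do little. From these two arguments the forecaster expected a very high barrier, one that should stand somewhat above the energy cost of the reaction itself. The forecaster inferred that the transition state should look like the product, because the product would lie well above the reactant. The bond from carbon to hydrogen should then be considerably stretched at the saddle point, while the bond from nitrogen to hydrogen should be close to its final length.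

Bond orders (Wiberg, IAO basis) and IAO charges are ours, at B3LYP-D3(BJ)/def2-SVP on the geometries of the data set of Grambow, Pattanaik and Green, as is any energy named at that level. The saddle point and the energies at B97-D3/def2-mSVP are that set's own: enthalpies in the gas phase, each side as the set optimised it. The set checked that the motion of the imaginary mode fits the bonds that change, and it reports no path followed down from the saddle point.

The geometry comes first, since both bond guesses concern it. The reacting atoms N9, C6 and H6 form a ring of three atoms at the saddle point. For the breaking bond, the optimised reactant has a C6-H6 distance of 1.09 Å in the reactant, and the saddle point has a C6-H6 distance of 1.46 Å at the transition state. On this length, the forecast of 1.45 Å for C6-H6 is 0.01 Å shorter than the calculated value and counts as a hit. For the forming bond, the saddle point shows an N9-H6 distance of 1.14 Å, to be set beside an N9-H6 distance of 1.02 Å in the product. The blind forecast of 1.28 Å for N9-H6 at the transition state is 0.14 Å longer than the calculated value and counts as a hit.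

Lengths alone do not say how much bonding each contact carries, and the bond orders address that. The analysis assigns N9-H6 with a bond order of 0.59 and C6-H6 with a bond order of 0.31. Expressed as shares of the change between reactant and product, N9-H6 stands at 66% of its change in bond order, and C6-H6 stands at 68% of its change in bond order. As a single figure for the pair, the two forming and breaking bonds have made 67% of their change in bond order on average. Regarding the position of the saddle point between the two sides: the blind forecast that the transition state would be late holds: this is a late transition state.

The charges on the three reacting atoms can be read in the same two pictures. The carbon carries -0.18 e on C6 in the reactant and -0.37 e on C6 at the transition state. The migrating hydrogen has 0.13 e on H6 in the reactant and 0.26 e on H6 at the transition state. For the nitrogen the analysis returns -0.27 e on N9 in the reactant and -0.26 e on N9 at the transition state.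

The energies remain. The data set's enthalpies correspond to a 51.3 kcal/mol reaction energy. For the back reaction the same enthalpies leave a reverse barrier of 11.4 kcal/mol above the product. In the forward direction the calculation finds a barrier of 62.7 kcal/mol above the reactant. Against that figure, the blind forecast of 70.0 kcal/mol for the barrier lies 7.3 kcal/mol over the calculated value.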